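Which bonds have to be made and broken in `CC[S:9]([CH2:3][CH3:5])=[N:6]S(=O)(=O)C1CC1>>[CH2:5]=[CH2:3].CC[S:9][NH:6]S(=O)(=O)C1CC1`, and what does each molecule look like on the two sides?

H5-N6 has to form, while H5-C5 and C3-S9 have to break. As drawn, from left to right, this step is a syn elimination of a sulfilimine over five centres, the nitrogen taking the beta hydrogen, giving an alkene and a sulfenamide.

On the left stands one molecule, the sulfilimine `CC[S:9]([CH2:3][CH3:5])=[N:6]S(=O)(=O)C1CC1`. Its sulfur, S9, is drawn with a double bond to N6 and carries two ethyl groups. The labels mark one of these ethyl groups: C3 is its methylene carbon, C5 its methyl end, and H5 one of the three hydrogens on C5. N6 bears no hydrogen on the left and carries a cyclopropylsulfonyl group.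

On the right stand two molecules. One is ethene, `[CH2:5]=[CH2:3]`, made of C5 and C3 with their remaining hydrogens, and C5-C3 rises to a double bond. The other is the sulfenamide `CC[S:9][NH:6]S(=O)(=O)C1CC1`. It holds S9 and N6, drawn here with a single bond between them, and H5 is now the hydrogen on N6. S9 has one ethyl group on this side, and its bond to C3 is gone.

Everything here is at B3LYP-D3(BJ)/def2-SVP in the gas phase, the geometries and harmonic frequencies too; the class is one in which one molecule becomes two; each reaction energy is the difference between the separate, relaxed molecules of the two sides: what the product side has, less what the reactant side has. The electronic reaction energy of this step, 0.0 kcal/mol, becomes -2.8 kcal/mol with zero-point energy: the correction amounts to -2.8 kcal/mol. Zero-point energy is what vibrations hold even at absolute zero, and the correction is its change from the reactant side to the product side; where one molecule splits, some of its vibrations turn into translation and rotation of the two parts, which takes from the product side's zero-point energy. For the 8,900 computed steps of whatever class in which one molecule becomes two, the largest with 27 non-hydrogen atoms, the median correction is -3.7 kcal/mol, four in five from -5.0 kcal/mol to -2.4 kcal/mol; a step of an unknown class can go by the rule by the count of molecules: take 3.7 kcal/mol off its electronic reaction energy, with a margin of 1.3 kcal/mol. Taken by itself, this class has 95 counted steps with a median correction of -2.6 kcal/mol, and -3.0 kcal/mol to -2.3 kcal/mol holds four in five; the step told here stands inside that range. The reaction energy with zero-point energy of a further step of this class is estimated as its electronic reaction energy less 2.6 kcal/mol, the margin being 0.4 kcal/mol (how far that range reaches from its median: at least four in five of the counted steps stay within that margin); what the margin covers is the correction's spread, not the error of a reaction energy. For this step the count of molecules alone leads to -3.7 kcal/mol, the calculation to -2.8 kcal/mol: a gap of 0.9 kcal/mol, inside the count's margin of 1.3 kcal/mol. With the class's median instead, 0.0 kcal/mol less 2.6 kcal/mol makes -2.6 kcal/mol, 0.2 kcal/mol away from the computed -2.8 kcal/mol, inside the class's margin of 0.4 kcal/mol; of the two the class's rule lands nearer. This step's electronic reaction energy is better taken from ωB97M-V/def2-TZVP, which on the same geometries gives +5.3 kcal/mol. With zero-point energy that makes +2.5 kcal/mol, which is uphill, not downhill.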